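`C[N+:7](=[CH2:2])[N-:6]C(=O)C(F)(F)F.COC(=O)OC[C:8]#[CH:5]>>COC(=O)OC[C:8]1=[CH:5][N:6](C(=O)C(F)(F)F)[N:7](C)[CH2:2]1`

`C[N+:7](=[CH2:2])[N-:6]C(=O)C(F)(F)F.FC(F)(F)C[C:8]#[CH:5]>>C[N:7]1[CH2:2][C:8](CC(F)(F)F)=[CH:5][N:6]1C(=O)C(F)(F)F`

As drawn, from left to right, either reaction is a 1,3-dipolar cycloaddition of an azomethine imine to an alkyne.

The one change between the two drawings sits at the end of the alkyne's side chain: the methoxycarbonyloxy member carries a methoxycarbonyloxy group there, and the trifluoromethyl member carries a trifluoromethyl group. In both, that group hangs on the methylene carbon bonded to C8. It therefore stands on no reacting atom, and one carbon lies between it and C8.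

The azomethine imine is the same molecule in both reactions. Its reacting chain runs C2, N7, N6: C2 is a methylene end, N7 bears a methyl group and the positive charge, and N6 bears a trifluoroacetyl group and the negative charge. Each alkyne is terminal, with a hydrogen on C5 and the side chain on C8.

Two bonds form in each reaction: C2-C8 and N6-C5. Neither reaction breaks a bond outright. C2-N7 drops to a single bond, and C8-C5, drawn triple in the alkyne, is drawn double in the product.

Each product is a five-membered ring with two neighbouring nitrogens. Going round the ring, the atoms are N7, C2, C8, C5 and N6. The methyl group stays on N7, the trifluoroacetyl group stays on N6, and C5 keeps its hydrogen. The side chain stays on C8, outside the ring, with the changed group at its end.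

Both kinds of energy are computed on one set of geometries, optimised at B3LYP-D3(BJ)/def2-SVP, with the harmonic frequencies from there; gaps of 1.0 kcal/mol or less are left uncalled; the numbers compared are barriers at B3LYP-D3(BJ)/def2-SVP in the gas phase; the zero of both barriers is the separated molecules; a free energy here means 298.15 K and an ideal gas at 1 atm for every molecule; at the saddle point the two molecules move as one: of two molecules' translation and rotation only one molecule's is left, and the free energy counts that loss where the electronic energy does not.

The methoxycarbonyloxy member comes to a barrier of 3.4 kcal/mol in electronic energy, the trifluoromethyl member to one of 5.6 kcal/mol; the methoxycarbonyloxy member's is the lower by 2.2 kcal/mol.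

The barriers in free energy are 18.4 kcal/mol for the methoxycarbonyloxy member and 19.9 kcal/mol for the trifluoromethyl member, a gap of 1.5 kcal/mol with the methoxycarbonyloxy member as the lower.

The barriers move by +15.0 kcal/mol for the methoxycarbonyloxy member and by +14.3 kcal/mol for the trifluoromethyl member between electronic energy and free energy; taken as the trifluoromethyl member's barrier less the methoxycarbonyloxy member's, the gap is +2.2 kcal/mol in electronic energy and +1.5 kcal/mol in free energy, a move of 0.7 kcal/mol.

Taking the counted pairs of the class together, 150 pairs of 171 reactions, the sizes of the moves have these medians: 13.8 kcal/mol for a barrier, 0.6 kcal/mol for a gap; for eight of ten gaps the move is 1.0 kcal/mol or less; of the 104 pairs with a called gap in electronic energy the order is the same in free energy for 91, the other way round for none and too close to call for 13; the class's count takes in this pair too.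

If a further pair of this class is in question, the gap in electronic energy carries over to free energy as it is, within 1.0 kcal/mol in eight cases of ten; against a gap's 0.6 kcal/mol, a barrier's own median move is 13.8 kcal/mol: twice as much or more; none of these numbers says how accurate the harmonic treatment is.

This pair's gap moves by 0.7 kcal/mol, within the allowance of 1.0 kcal/mol; and the order stands: the lower barrier is the methoxycarbonyloxy member's in electronic energy and in free energy.

How often such an estimate holds was counted on some computed cases of the class; for further cases it may hold less often.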